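The forecaster thought first of a hydrogen shift tied to the cleavage of a carbon-oxygen bond. The reactant is `C[CH2:9][O:3][CH:2]=O`, and the products are `C[CH:9]=[O:3]` and `O=[CH2:2]`.

Which bonds change? The drawn structures say it. C2-H9 forms. C9-H9 breaks. C2-O3 breaks. C9-O3 rises to a double bond. The reacting atoms H9, C9, O3 and C2 make a ring of four atoms at the saddle point.

What did the forecaster make of that ring? The forecaster reasoned that the hydrogen would have to bridge two carbons held close by the single oxygen between them. It reasoned that the orbitals would be poorly aligned in such a ring. The forecaster judged that no substituent would steady any charge that builds up. In the forecaster's view the methyl group would give only weak help to the new carbonyl group, and the formyl oxygen was expected to do little for the incoming hydrogen. From this the forecaster expected a very high barrier.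

Where did the forecaster put the saddle point? The forecaster assumed that the two sides would lie close in energy, since both products are simple aldehydes. It reasoned that nothing would then push the saddle point toward either side, so it guessed a central transition state. The new bond to hydrogen was expected to be partly made and clearly stretched against a normal carbon-hydrogen bond. The ester carbon-oxygen bond was expected to be much elongated.

What does the geometry of the saddle point look like? The calculation gives lengths of 1.35 Å for C2-H9 and 1.42 Å for C9-H9 and 1.81 Å for C2-O3 at the transition state. Of the two bonds to H9, C9-H9 at the transition state, 1.42 Å, is longer than C2-H9, 1.35 Å.

How far has each bond changed? A convention comes before the answer: charges are IAO charges and bond orders are Wiberg bond orders in the IAO basis, at B3LYP-D3(BJ)/def2-SVP on the data set's geometries. The calculation gives a C2-H9 bond order of 0.45 at the transition state, a C9-H9 bond order of 0.39 and a C2-O3 bond order of 0.45. The bond that becomes the carbonyl of acetaldehyde shows a C9-O3 bond order of 1.23. As shares of the whole change, C2-H9 has made 49% of its change in bond order, and C9-H9 has made 59% of its change in bond order. For the ester bond, C2-O3 has made 60% of its change in bond order. Over the set, the three forming and breaking bonds have made 56% of their change in bond order on average, and the calculation gives a synchronicity of 0.94 at the transition state.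

Where does the charge sit in the ring? The calculation finds H9 with a charge of 0.06 e at the transition state and O3 with a charge of -0.50 e. The two carbons appear as C9 with a charge of 0.18 e and C2 with a charge of 0.29 e.

How are the energies counted? Throughout, energies are given in electronic energy at B3LYP-D3/TZVP in the gas phase, unless something else is named, and a barrier is counted from the reactant as the data set optimised it on its own. The energies are the RGD1 data set's own, at B3LYP-D3/TZVP; the set assigned the saddle point to this reaction with a trained classifier and reports no path followed from it at a DFT level; bond orders and charges are ours, at B3LYP-D3(BJ)/def2-SVP on the data set's geometries.

How high is the saddle point? The calculation gives a 72.6 kcal/mol barrier in electronic energy at B3LYP-D3/TZVP in the gas phase (above the reactant as the data set optimised it on its own).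

How do the two sides compare? The calculation gives a reaction energy of 29.7 kcal/mol in electronic energy at B3LYP-D3/TZVP in the gas phase (between the molecules of the two sides, each as the data set optimised it on its own). For the back reaction it gives a reverse barrier of 42.9 kcal/mol in electronic energy at B3LYP-D3/TZVP in the gas phase (above the separate products, each as the data set optimised it on its own). At this level the separate products lie further above the reactant than the forecaster assumed when it put the two sides close in energy.

Now the verdicts, one guess at a time. On the height of the saddle point: the blind forecast of 72.0 kcal/mol for the barrier in electronic energy at B3LYP-D3/TZVP in the gas phase (above the reactant as the data set optimised it on its own) came out 0.6 kcal/mol too low, which counts as a hit.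

On the new bond to hydrogen: the blind forecast of 1.40 Å for C2-H9 at the transition state came out 0.05 Å too long, which counts as a hit.

On the ester bond: the forecast of 1.90 Å for C2-O3 came out 0.09 Å too long, which counts as a hit.

On the place of the saddle point between the two sides: the blind forecast that the transition state would be central holds: this is a central transition state.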